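The question is which bonds change in the step `C[C:8](C)=[S+:1][O-:7].CC(C)[C:3]#[C:6]C>>CC(C)[C:3]1=[C:6](C)[O:7][S:1][C:8]1(C)C`, and what margin belongs on the barrier of a further step of its class. In `C[C:8](C)=[S+:1][O-:7]`, two methyl groups sit on C8, C8 is double-bonded to S1, and S1 carries O7; S1 bears the formal plus charge and O7 the formal minus charge. In `CC(C)[C:3]#[C:6]C`, an isopropyl group sits on C3 and a methyl group on C6, and these two carbons are the ends of the triple bond. As drawn, from left to right, this step is a 1,3-dipolar cycloaddition of a sulfine (a thiocarbonyl oxide) to an alkyne. C8 and O7 are the two ends of the three-atom chain of the sulfine, with S1 in the middle, and these ends are the atoms that bond to the alkyne. Two bonds form: C8-C3 joins the dimethyl-substituted carbon to the isopropyl-bearing carbon, and O7-C6 joins the oxygen to the methyl-bearing carbon. C8-S1 drops to a single bond. C3-C6, a triple bond in the alkyne, is a double bond in `C[C:6]1=[C:3](C(C)C)[C:8](C)(C)[S:1][O:7]1`. This product is a five-membered ring of C3, C6, O7, S1 and C8, and neither S1 nor O7 bears a formal charge in it. All barriers rest on electronic energies from B3LYP-D3(BJ)/def2-SVP; no structure was relaxed in a solvent model: each such model acts on the gas-phase geometries as they are; every barrier is taken from the separated molecules. In the gas phase this step's barrier is 15.2 kcal/mol; in a conductor-like polarizable continuum model of acetonitrile it is 18.5 kcal/mol, and the shift is +3.3 kcal/mol. Across the 695 steps counted in this class, the same change of medium shifts the barrier by +3.1 kcal/mol in the median, and by +1.5 kcal/mol to +4.2 kcal/mol in eight of ten; this step is one of the counted; it lies within that span. Where a further step of this class comes in, the barrier in the conductor-like model of acetonitrile is estimated as the one in the gas phase plus 3.1 kcal/mol; the margin on that is 1.6 kcal/mol (so far does the span reach from its median); such a margin leaves the continuum model's own error aside; the margin of this class is larger than half of its median shift (1.6 kcal/mol against 3.1 kcal/mol): in eight of ten counted steps the barrier shifts the same way, by +1.5 kcal/mol at one end and +4.2 kcal/mol at the other. For the step at hand, 15.2 kcal/mol plus 3.1 kcal/mol gives 18.3 kcal/mol, beside 18.5 kcal/mol computed in the conductor-like model of acetonitrile, and that leaves 0.2 kcal/mol, inside the margin; the barrier in the gas phase, left as it is, lies 3.3 kcal/mol from the value computed in the conductor-like model of acetonitrile. Oxidised sulfur needs a larger basis than def2-SVP. This step's gas-phase barrier is better taken from ωB97M-V/def2-TZVP, which on the same geometries gives 24.8 kcal/mol.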